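`COc1cc2c(cc1O)CC[C@@](C)(C[C@@:7](OCC(F)(F)F)([O-:1])[NH+:8]1CCCC1)O2.c1cc[nH:3][c:2](=[O:4])c1`

Where do the named hydrogens H8 and H3 stand at the transition state of this step? The reaction as drawn is `COc1cc2c(cc1O)CC[C@@](C)(C[C@@:7](OCC(F)(F)F)([O-:1])[NH+:8]1CCCC1)O2.c1cc[nH:3][c:2](=[O:4])c1>>COc1cc2c(cc1O)CC[C@@](C)(C[C@@:7](OCC(F)(F)F)([OH:1])[N:8]1CCCC1)O2.c1cc[n:3][c:2]([OH:4])c1`. The drawing shows a proton relay by way of 2-pyridone that turns a zwitterionic tetrahedral adduct into the neutral form.

Read the left side atom by atom. In the substrate, C7 carries four groups: O1 with a formal negative charge, N8 with a formal positive charge, a trifluoroethoxy group, and a methylene group that joins it to the ring system. H8 sits on N8. In the pyridone, H3 sits on N3, and O4 is the carbonyl oxygen on C2, the ring carbon next to N3. On the right side, the former H3 sits on O1 and the former H8 on O4, and both nitrogens have lost their hydrogens. So O1-H3 and H8-O4 form, while N8-H8 and N3-H3 break. Each hydrogen thus has an old partner and a new one, on different molecules.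

Which of the two forming bonds has the shorter distance at the transition state, and which of the two breaking bonds the longer? In the reactants, the bonds that break show N8-H8 measuring 1.04 Å at the path's reactant end and an N3-H3 distance of 1.05 Å at the reactant end of the path. Among the forming bonds, H8-O4 at the transition state, 1.45 Å, is longer than O1-H3, 1.15 Å. Among the breaking bonds, N3-H3 at the saddle point, 1.35 Å, is longer than N8-H8, 1.11 Å.

A second measure comes in here: GFN2-xTB provided the Wiberg bond orders. What do the four bonds show on that measure? The forming pair has a bond order of 0.51 for O1-H3 in the transition state and a bond order of 0.22 for H8-O4. The breaking pair has a bond order of 0.67 for N8-H8 and a bond order of 0.36 for N3-H3. The carbon-oxygen bonds at O1 and O4 are the other two to ask about. The calculation returns a bond order of 1.12 for C7-O1 and a bond order of 1.37 for O4-C2. In the products, the two new bonds show O1-H3 of length 0.99 Å at the product end and an H8-O4 distance of 1.01 Å at the product end of the path.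

How high is the saddle point, and what separates the two sides in energy? The scale is gas-phase free energy (298 K, 1 atm, Grimme's treatment of low modes), from the minimum at the start of the path, unless said otherwise; at the reactant end the molecules lie together as one complex. OrbMol v2 (a neural network potential) supplied both energies and geometries. This step has a barrier that comes to 1.4 kcal/mol. It closes with a -1.0 kcal/mol reaction energy between the minima at either end, where the products remain together as one complex. The barrier comes from a single initial conformer. The potential aims to copy ωB97M-V with def2-TZVPD. The energy of the saddle point was lowered by three tenths of a kcal/mol, a correction fitted to DFT on steps of this kind.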